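`CC(C)N1CCc2n[c:8]([C:2](=O)[N:7]3[C@H:3]([C:1](N)=O)[CH2:5][N:6](S(=O)(=O)c4ccc5cc(Cl)ccc5c4)[CH2:9][CH2:4]3)sc2C1`

The ring C4-C9-N6-C5-C3-N7 is what moves. `CC(C)N1CCc2n[c:8]([C:2](=O)[N:7]3[C@H:3]([C:1](N)=O)[CH2:5][N:6](S(=O)(=O)c4ccc5cc(Cl)ccc5c4)[CH2:9][CH2:4]3)sc2C1` I walk around it first. N7 carries the carbonyl carbon C2. From C2 the chain runs on to C8, a thiazole carbon, and that thiazole is fused to a nitrogen ring bearing an isopropyl group. N6, across the ring from N7, carries a sulfonyl group, and the sulfur holds a naphthalene with a chlorine on its far ring. C3 sits beside N7 and is the ring's stereocentre. It bears C1, a primary amide. C4, C5 and C9 are plain methylene carbons with nothing attached. What happens here is a piperazine ring leaving its chair. All the heavy groups hang on N6, N7 and C3, and they ride along as the ring folds. The drawing leaves me some questions. What shape does the ring reach at the far end? Where does C1 stand at the start? Does N6 stay flat or turn pyramidal on the way? Does N7 stay flat at the top? Does the amide at C2-N7 twist there? How tall is the barrier, and where does the step end? A neural network potential named OrbMol v2 produced geometries and energies. I take the shapes first. A chair lies at the start and a twist-boat at the end. In the chair, C1 on C3 is axial. Whether this chair is the lower of the two was not computed. Then I look at the nitrogens. In the chair the angle sum at N6 is about 360°, at the saddle point 351°, in the twist-boat about 350°. The angle sum at N7 reads 360° at the saddle point, against about 360° in the chair and about 360° in the twist-boat. The tilt about C2-N7, counted from flat, measures about 10° at the saddle point. The potential was trained to match ωB97M-V in def2-TZVPD. Now I turn to the energies. Counting starts at the starting form, with gas-phase electronic energy, unless noted. The ring makes a climb of 6.6 kcal/mol in electronic energy to the saddle point, and I write down beside it a barrier of 7.4 kcal/mol in free energy at 298 K, low modes after Grimme. One initial conformer lies behind the barrier. From the far side I note a return barrier of 5.4 kcal/mol in electronic energy. The step ends 1.2 kcal/mol above its start in electronic energy. The free energy of the step at 298 K comes to 1.7 kcal/mol. Other ways out of this chair, and the other chair, were not computed.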